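`CO[C@H:1]1[C:5](=O)[CH:6]=[C:4]1CC(C)C`

A: On the ring as drawn, C1 carries the methoxy group, C4 carries the isobutyl group, and C5 is the carbonyl carbon. C6 stands between C5 and C4 with its hydrogen. The drawn ring has four carbon atoms.

B: Write out the step.

A: The step is `CO[C@H:1]1[C:5](=O)[CH:6]=[C:4]1CC(C)C>>CO/[CH:1]=[C:4](\CC(C)C)[CH:6]=[C:5]=O`.

B: Which bonds change?

A: C5-C1 breaks. C4-C1 rises to a double bond, C5-C6 rises to a double bond, and C6-C4 drops to a single bond. The step drawn here, read from left to right, is an electrocyclic ring opening of a cyclobutenone to a vinylketene.

B: What would one expect for the climb, from the structures alone?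

A: The forecaster reasoned that the methoxy group on C1 would feed its lone pair into the breaking bond. It expected a barrier below that of the ring without substituents.

B: And for the open form?

A: The forecaster argued that the methoxy group would conjugate through the two double bonds with the ketene end, and that this should put the vinylketene below the ring.

B: From where is a barrier counted?

A: Barriers are counted from the reactant at its lowest located minimum; unless something else is named they are given in electronic energy, in the gas phase, at ωB97M-V/def2-TZVP//B3LYP-D3(BJ)/def2-SVP. The calculation gives a barrier in electronic energy above the reactant at its lowest located minimum at ωB97M-V/def2-TZVP//B3LYP-D3(BJ)/def2-SVP in the gas phase that comes to 25.3 kcal/mol. The blind forecast of 26.0 kcal/mol for the barrier in electronic energy above the reactant at its lowest located minimum at ωB97M-V/def2-TZVP//B3LYP-D3(BJ)/def2-SVP in the gas phase was 0.7 kcal/mol too high, which counts as a hit.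

B: What comes of that climb once the vibrations enter?

A: The first step beyond the bare energy brings a barrier in electronic energy with zero-point energy above the reactant at its lowest located minimum at ωB97M-V/def2-TZVP//B3LYP-D3(BJ)/def2-SVP in the gas phase that comes to 23.4 kcal/mol. Next stands a barrier in enthalpy above the reactant at its lowest located minimum at ωB97M-V/def2-TZVP//B3LYP-D3(BJ)/def2-SVP in the gas phase that comes to 23.6 kcal/mol. The harmonic treatment then brings a barrier in free energy (harmonic, 1 atm) above the reactant at its lowest located minimum at ωB97M-V/def2-TZVP//B3LYP-D3(BJ)/def2-SVP in the gas phase that comes to 22.9 kcal/mol, and the other standard state brings a barrier in free energy (harmonic, 1 M) above the reactant at its lowest located minimum at ωB97M-V/def2-TZVP//B3LYP-D3(BJ)/def2-SVP in the gas phase that comes to 22.9 kcal/mol.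

B: And the soft vibrations?

A: In the treatment after Grimme, each vibration's entropy lies between that of a harmonic oscillator and that of a free rotor, the softer vibration sitting closer to the rotor, while zero-point energy and enthalpy stay harmonic. This treatment gives a barrier in free energy (low modes after Grimme, 1 atm) above the reactant at its lowest located minimum at ωB97M-V/def2-TZVP//B3LYP-D3(BJ)/def2-SVP in the gas phase that comes to 23.3 kcal/mol and a barrier in free energy (low modes after Grimme, 1 M) above the reactant at its lowest located minimum at ωB97M-V/def2-TZVP//B3LYP-D3(BJ)/def2-SVP in the gas phase that comes to 23.3 kcal/mol.

B: Now keep the geometries and swap the method.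

A: On the geometries optimised at B3LYP-D3(BJ)/def2-SVP, the saddle point's and those of the minima on both sides, the barrier in electronic energy above the reactant at its lowest located minimum in the gas phase comes to 22.2 kcal/mol at B3LYP-D3(BJ)/def2-SVP, 22.8 kcal/mol at B3LYP-D3(BJ)/6-31G(d), 26.3 kcal/mol at M06-2X/6-31G(d) and 25.3 kcal/mol at ωB97M-V/def2-TZVP.

B: How does each stand against the method of the geometries?

A: Set against B3LYP-D3(BJ)/def2-SVP, B3LYP-D3(BJ)/6-31G(d)//B3LYP-D3(BJ)/def2-SVP moves the barrier, counted from the reactant at its lowest located minimum, by 0.6 kcal/mol, which counts as about the same, both in electronic energy in the gas phase. Next, set against B3LYP-D3(BJ)/def2-SVP, M06-2X/6-31G(d)//B3LYP-D3(BJ)/def2-SVP raises the barrier, counted from the reactant at its lowest located minimum, by 4.1 kcal/mol, both in electronic energy in the gas phase.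

B: And the continuum solvents?

A: Going from the gas phase to a conductor-like polarizable continuum model of acetonitrile at B3LYP-D3(BJ)/def2-SVP, in electronic energy, moves the barrier, counted from the reactant at its lowest located minimum, by 0.6 kcal/mol, which counts as about the same, and going from the gas phase to the SMD (solvation model based on density) continuum model of acetonitrile at B3LYP-D3(BJ)/def2-SVP, in electronic energy, moves the barrier, counted from the reactant at its lowest located minimum, by 0.8 kcal/mol, which counts as about the same. For the second solvent, going from the gas phase to a conductor-like polarizable continuum model of toluene at B3LYP-D3(BJ)/def2-SVP, in electronic energy, moves the barrier, counted from the reactant at its lowest located minimum, by 0.3 kcal/mol, which counts as about the same, and going from the gas phase to the SMD (solvation model based on density) continuum model of toluene at B3LYP-D3(BJ)/def2-SVP, in electronic energy, moves the barrier, counted from the reactant at its lowest located minimum, by 0.6 kcal/mol, which counts as about the same.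

B: Where does the step lead?

A: The path ends with a reaction energy of -1.1 kcal/mol in electronic energy between the minima at the two ends of the path at ωB97M-V/def2-TZVP//B3LYP-D3(BJ)/def2-SVP in the gas phase. The same minima show a reaction energy of -3.2 kcal/mol in electronic energy between the minima at the two ends of the path at B3LYP-D3(BJ)/def2-SVP in the gas phase. The step also has a reaction energy of -0.3 kcal/mol in electronic energy between the separate, relaxed molecules of the two sides at ωB97M-V/def2-TZVP//B3LYP-D3(BJ)/def2-SVP in the gas phase. The blind forecast of -4.0 kcal/mol for the reaction energy in electronic energy between the separate, relaxed molecules of the two sides at ωB97M-V/def2-TZVP//B3LYP-D3(BJ)/def2-SVP in the gas phase was 3.7 kcal/mol too low.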